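I start with what sits around the reacting atoms, and the drawing is `C[N+:2](C)([O-:1])[CH2:3][C:5]#[C:7]c1ccc(Br)cc1>>C[N:2](C)[O:1][C:7](c1ccc(Br)cc1)=[C:5]=[CH2:3]`. On the left, N2 carries two methyl groups, the oxygen O1 and the methylene carbon C3. N2 bears a formal plus charge and O1 a formal minus. C3 is attached to the alkyne carbon C5, and the other alkyne carbon, C7, carries the bromophenyl ring.

The step drawn here, read from left to right, is a [2,3] shift of propargylamine N-oxides to O-allenyl hydroxylamines.

Comparing the two sides, C7-O1 forms and C3-N2 breaks, while N2 keeps its methyl groups and stays on O1. The methylene end changes as well: C5-C3 rises to a double bond, and the triple bond C7-C5 ends up as a double bond. To follow these changes, note that by bond order is meant the Wiberg bond order in the IAO basis, by charge the IAO charge, at B3LYP-D3(BJ)/def2-SVP.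

That leaves some practical questions. Does O1 reach C7 while N2 still holds C3? Which of the two bonds has come further at the transition state? What happens to the charge on the oxygen? How high is the climb, and where does the step end?

The optimised saddle point has 2.16 Å for C7-O1 and 2.02 Å for C3-N2 at the transition state. The breaking bond starts from C3-N2 at 1.54 Å at the reactant end of the path, and the new bond ends with C7-O1 at 1.38 Å at the product end of the path. Bond orders give a second view of the same structure, with a C7-O1 bond order of 0.26 at the transition state and a C3-N2 bond order of 0.45. C7-O1 has covered 25% of the way to its product bond order, and C3-N2 has covered 49% of the way to its product bond order. At the transition state, C3-N2 is further along than C7-O1. The two forming and breaking bonds have made 37% of their change in bond order on average at the transition state, and the transition state is early.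

In the carbon chain, the same structure has a C5-C3 bond order of 1.36 at the transition state and a C7-C5 bond order of 2.36.

Now the oxygen. O1 holds -0.70 e on O1 at the reactant end of the path and then -0.49 e on O1 at the transition state. Its new partner C7 has -0.04 e on C7 at the reactant end of the path and then 0.05 e on C7 at the transition state.

That brings me to the cost of the step. For this, energies are given in enthalpy at ωB97M-V/def2-TZVP//B3LYP-D3(BJ)/def2-SVP in the gas phase and a barrier is counted from the reactant at its lowest located minimum, unless something else is named. The climb comes out as a 20.2 kcal/mol barrier at ωB97M-V/def2-TZVP//B3LYP-D3(BJ)/def2-SVP in the gas phase, in enthalpy, above the reactant at its lowest located minimum. For the whole step, the calculation has a reaction energy of -14.7 kcal/mol at ωB97M-V/def2-TZVP//B3LYP-D3(BJ)/def2-SVP in the gas phase, in enthalpy, between the reactant and the product, each at its lowest located minimum.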